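`COc1ccc([C:2](=[O:4])[Si:8](C)(C)C)cc1>>COc1ccc([C:2][O:4][Si:8](C)(C)C)cc1`

`C[Si:8](C)(C)[C:2](c1ccc(C(F)(F)F)cc1)=[O:4]>>C[Si:8](C)(C)[O:4][C:2]c1ccc(C(F)(F)F)cc1`

The two reactions drawn here belong to one class: read from left to right, each is a 1,2-shift of silicon from carbon to oxygen in an acylsilane.

The two structures differ at one place, the group on the benzene ring: a methoxy group in the 4-methoxyphenyl member, a trifluoromethyl group in the 4-(trifluoromethyl)phenyl member. The methoxy group joins the ring through its oxygen, the trifluoromethyl group through its carbon, which holds three fluorine atoms. Each group stands para to the ring carbon that bears C2. It sits on no reacting atom and on no neighbour of one; it lies further off, across the ring. The rest of the drawing is common to both. Each reactant is an aryl ketone in which the carbonyl carbon C2 carries the benzene ring, a double bond to O4 and a bond to Si8, and Si8 bears three methyl groups. In both reactions Si8-O4 forms and Si8-C2 breaks in the same step, and C2-O4 drops to a single bond. Each product is a carbene: C2 has two bonds, one to the ring and one to O4, and O4 links C2 to Si8. The three methyl groups on silicon and the para-substituted ring pass unchanged from reactant to product.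

The two barriers have one kind of zero: the reactant at its lowest located minimum; all barriers here come from one level, B3LYP-D3(BJ)/def2-SVP, in the gas phase; a gap is called only where it is larger than 1.0 kcal/mol; both kinds of energy are asked on one set of geometries, optimised at B3LYP-D3(BJ)/def2-SVP, with the harmonic frequencies from there; to get the zero-point-corrected energy, the harmonic vibrations' zero-point energy is added to the electronic energy.

In electronic energy one finds a barrier of 34.1 kcal/mol for the 4-methoxyphenyl member and of 35.8 kcal/mol for the 4-(trifluoromethyl)phenyl member, a gap of 1.7 kcal/mol with the 4-methoxyphenyl member as the lower.

In the zero-point-corrected energy, the 4-methoxyphenyl member has a barrier of 33.1 kcal/mol and the 4-(trifluoromethyl)phenyl member one of 34.8 kcal/mol; the 4-methoxyphenyl member's is the lower by 1.7 kcal/mol.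

The barriers move by -1.0 kcal/mol for the 4-methoxyphenyl member and by -1.0 kcal/mol for the 4-(trifluoromethyl)phenyl member between electronic energy and the zero-point-corrected energy: taken as the 4-(trifluoromethyl)phenyl member's barrier less the 4-methoxyphenyl member's, the gap is +1.7 kcal/mol before the change and after, no move to the tenth.

Over 98 counted pairs, made of 80 reactions of this class, the sizes of the moves have these medians: 1.0 kcal/mol for a barrier, 0.1 kcal/mol for a gap; for eight of ten gaps the move is 0.2 kcal/mol or less; the order that is called in electronic energy, in 60 pairs, stands in the zero-point-corrected energy in 59, is turned round in none and is too close to call in 1; the count holds this pair too.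

If a further pair of this class is in question, the gap in the zero-point-corrected energy is usually found within 0.2 kcal/mol of the gap in electronic energy; a single barrier is another matter: its median move, 1.0 kcal/mol, is at least twice the gap's, 0.1 kcal/mol; these numbers are on the change of the kind of energy alone, not on how true the harmonic treatment is.

Here the gap moves by 0.0 kcal/mol and so lies within the 0.2 kcal/mol that eight of ten keep; the pair's order holds: the 4-methoxyphenyl member has the lower barrier in electronic energy and in the zero-point-corrected energy.

How often such an estimate holds was counted on some computed cases of the class; for further cases it may hold less often.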